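`CC(=O)c1ccc([C:4]#[N+:1][CH2-:5])cc1.c1coc([C:3]#[N:2])n1`

Let us start with what both reactions share: the partner `c1coc([C:3]#[N:2])n1`, whose cyano group offers C3 and N2. The other molecule keeps the same frame in both as well: a methylene end C5 with the formal negative charge, N1 with the formal positive charge, and C4 carrying an aryl group. For the 4-acetylphenyl member, the whole step is drawn as `CC(=O)c1ccc([C:4]#[N+:1][CH2-:5])cc1.c1coc([C:3]#[N:2])n1>>CC(=O)c1ccc([C:4]2=[N:1][CH2:5][N:2]=[C:3]2c2ncco2)cc1`. Two bonds form, C4-C3 and C5-N2, and C3-N2 and C4-N1 each drop to a double bond. The product holds a five-membered ring.

Now the one change. We replace the 4-acetylphenyl group with a pentafluorophenyl group, and the molecule becomes `[CH2-:5][N+:1]#[C:4]c1c(F)c(F)c(F)c(F)c1F`. That group sits directly on C4, an atom that gains a bond. C5, the other carbon that gains a bond, is reached from C4 through N1.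

What does this swap do to the barrier? Does it touch only the new bond at C4, or C5-N2 as well? And where does the step end?

We need a convention for the energies: the level is ωB97M-V/def2-TZVP//B3LYP-D3(BJ)/def2-SVP in the gas phase, the energies are given in electronic energy and a barrier is counted from the separated molecules, unless something else is named. With the two members side by side, from the 4-acetylphenyl member to the pentafluorophenyl member the barrier in electronic energy above the separated molecules at ωB97M-V/def2-TZVP//B3LYP-D3(BJ)/def2-SVP in the gas phase goes down by 1.2 kcal/mol, from 3.4 kcal/mol to 2.2 kcal/mol.

Now we turn to the two transition states, and here by bond order is meant the Wiberg bond order in the IAO basis, by charge the IAO charge, at B3LYP-D3(BJ)/def2-SVP. We begin with C4-C3, the new bond at the atom that carries the group, and then take C5-N2. How far have these two bonds come in each member, and what charge sits on C4, C3, C5 and N2? Across that whole list, the two members are about the same in the mean share of their change in bond order that the two forming bonds have made, the charge on C4, the charge on C5, the charge on C3 and the charge on N2, all at the transition state. Along the path, the transition state is early in both members.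

How evenly do the two bonds change? On this count, the synchronicity at the transition state of the 4-acetylphenyl member, 0.89, is larger than that at the transition state of the pentafluorophenyl member, 0.82.

Where does the step end? In the calculation, the reaction energy in electronic energy between the separate, relaxed molecules of the two sides at ωB97M-V/def2-TZVP//B3LYP-D3(BJ)/def2-SVP in the gas phase for the pentafluorophenyl member, -70.9 kcal/mol, is lower than that for the 4-acetylphenyl member, -68.3 kcal/mol.

One more look at the barrier: the barrier in electronic energy above the separated molecules at B3LYP-D3(BJ)/def2-SVP in the gas phase for the pentafluorophenyl member, -0.7 kcal/mol, is lower than that for the 4-acetylphenyl member, 1.1 kcal/mol.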